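What sits at the reacting atoms of `CCC[CH2:3][CH2:1][S@+:4](C)[CH2-:6]`? The reactant is a sulfonium ylide: S4 bears a positive formal charge, and C6, a methylene carbon bound to it, bears a negative one. S4 also carries a methyl group. C1 is the methylene carbon at the head of the unbranched pentyl chain on S4, and C3, the neighbouring chain carbon, carries H3 and a propyl group.

What stands on the other side? `C[S:4][CH3:6]` is dimethyl sulfide, and `CCC[CH:3]=[CH2:1]` is the alkene, a chain of five carbons with its double bond at the end, between C3 and C1. Neither product bears a formal charge.

The step drawn here, read from left to right, is an alpha',beta elimination of a free sulfonium ylide over five centres, the ylide carbon taking the beta hydrogen, giving an alkene and a sulfide.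

Which bonds change? H3-C6 forms, and it is the one new bond between separate centres. H3-C3 breaks, and C1-S4 breaks. C3-C1 rises to a double bond. C6 ends as a methyl group on S4, beside the methyl group already there.

Both reaction energies are differences between the separate, relaxed molecules of the two sides, product side less reactant side; energies, geometries and harmonic frequencies alike come from B3LYP-D3(BJ)/def2-SVP, gas phase; in this class one molecule becomes two; each species counts as an ideal gas at 1 atm, 298.15 K. The electronic reaction energy of this step, -30.8 kcal/mol, becomes -42.8 kcal/mol in free energy: the correction amounts to -12.0 kcal/mol. By itself the entropy term is -11.0 kcal/mol: each of the two products has translation and rotation of its own, where the one reactant had a single share; beside the entropy term stands -1.0 kcal/mol of zero-point energy and thermal enthalpy. Over 8,144 computed steps of every class in which one molecule becomes two (up to 24 non-hydrogen atoms), the corrections have their median at -15.1 kcal/mol; -17.1 kcal/mol to -13.3 kcal/mol holds four in five; for a step whose class is not counted, that gives: electronic reaction energy less 15.1 kcal/mol, margin 2.0 kcal/mol. That margin comes from the steps counted, most of which lose a small molecule, and does not hold for every class: many steps that split a molecule take off about 18 kcal/mol. Among 50 counted steps of this class the median correction is -12.9 kcal/mol; -13.6 kcal/mol to -11.8 kcal/mol holds four in five; this step lies inside that range. To estimate the reaction energy in free energy of a further step of this class, take 12.9 kcal/mol off its electronic reaction energy and allow 1.1 kcal/mol, as far as that range reaches from the median; a margin here is on the correction alone, not on the reaction energy's own accuracy. Worked on this step, the rule by the count of molecules gives -45.9 kcal/mol; computed: -42.8 kcal/mol; 3.1 kcal/mol apart, outside the count's margin of 2.0 kcal/mol. By the class's median, -30.8 kcal/mol less 12.9 kcal/mol, the estimate for this step is -43.7 kcal/mol: a gap of 0.9 kcal/mol to the computed -42.8 kcal/mol, inside the class's margin of 1.1 kcal/mol; of the two the class's rule lands nearer.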